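Put yourself where the forecaster stood. It could see the two structures, the bonds that change, the level and the medium. It saw no energy, no length and no charge from the calculation. You start with the same view, so here is the step as drawn: `COc1ccccc1[C:5](=O)[O:7]/[CH:3]=[N:2]/C>>COc1ccccc1[C:5](=O)[N:2](C)[CH:3]=[O:7]`.

As drawn, from left to right, this step is a Mumm rearrangement.

What can you read off the drawing? On the left, C3 carries one hydrogen, a double bond to N2 and a single bond to O7. N2 carries a methyl group. O7 is joined to C5, and C5 carries a carbonyl oxygen and a benzene ring with a methoxy group in the ortho position. On the right, N2 is bonded to C5, to C3 and to its methyl group. N2-C5 forms and O7-C5 breaks in the same step. C3-O7 rises to a double bond, and C3-N2 drops to a single bond.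

What should happen at these atoms? The forecaster pictured a cyclic transition state with N2, C3, O7 and C5 all bonded in one ring. The nitrogen lone pair should attack C5 roughly as the bond from C5 to O7 lengthens. The forecaster reasoned that such a closed ring should give a poor angle of attack at C5 and that this should cost energy. The methoxy group was expected to make C5 a bit less electrophilic and to add slightly to the barrier. The forecaster argued that the product should be considerably more stable than the reactant. It reasoned that this should pull the transition state toward the reactant side. The forecaster concluded that the barrier should sit somewhat below that of a fully synchronous process.

And the geometry? Both bonds should be partial and of similar length in so tight a ring. The forecaster reasoned that the forming N2-C5 bond should still be a little longer than the breaking O7-C5 bond, because the step should release energy. It expected a transition state that would be central on the whole.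

Now you can open the calculation. How high is the climb? Energies are given in electronic energy at ωB97M-V/def2-TZVP//B3LYP-D3(BJ)/def2-SVP in the gas phase, unless something else is named, and a barrier is counted from the minimum at the reactant end of the path. The calculation gives a 20.6 kcal/mol barrier in electronic energy above the minimum at the reactant end of the path at ωB97M-V/def2-TZVP//B3LYP-D3(BJ)/def2-SVP in the gas phase. The blind forecast of 29.0 kcal/mol for the barrier in electronic energy above the minimum at the reactant end of the path at ωB97M-V/def2-TZVP//B3LYP-D3(BJ)/def2-SVP in the gas phase lies 8.4 kcal/mol over the calculated value. At the far end of the step stands a reaction energy of -19.0 kcal/mol in electronic energy between the minima at the two ends of the path at ωB97M-V/def2-TZVP//B3LYP-D3(BJ)/def2-SVP in the gas phase.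

Turn next to the breaking bond. The optimised structure at the start of the path has O7-C5 at 1.41 Å at the reactant end of the path. And at the saddle point? There you find O7-C5 at 1.81 Å at the transition state. The forecast of 1.78 Å for O7-C5 is 0.03 Å shorter than the calculated value and counts as a hit.

What about the forming bond? The same structure has N2-C5 at 1.93 Å. The forecast of 1.95 Å for N2-C5 is 0.02 Å longer than the calculated value and counts as a hit. The path closes with N2-C5 at 1.41 Å at the product end of the path.

How far has each bond come? Bond orders are Wiberg bond orders in the IAO basis and charges are IAO charges, at B3LYP-D3(BJ)/def2-SVP. The two bonds at C5 show a bond order of 0.39 for N2-C5 at the transition state and a bond order of 0.45 for O7-C5. The two bonds at C3 show a bond order of 1.32 for C3-O7 and a bond order of 1.61 for C3-N2.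

Where do the charges sit? Take O7: the path opens with O7 with a charge of -0.34 e at the reactant end of the path and reaches O7 with a charge of -0.44 e at the transition state. Take N2 in the same way: you begin with N2 with a charge of -0.32 e at the reactant end of the path and arrive at N2 with a charge of -0.27 e at the transition state. For C5 the pair is C5 with a charge of 0.53 e at the reactant end of the path and C5 with a charge of 0.50 e at the transition state.

Now the look of the transition state as a whole. In the calculation, N2-C5 has covered 36% of the way to its product bond order, and O7-C5 has covered 51% of the way to its product bond order. The two forming and breaking bonds have made 43% of their change in bond order on average. The blind forecast that the transition state would be central holds: the transition state is central.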